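`COC(=O)C[C:4]#[N+:8][S-:3].c1csc([CH:1]=[CH2:2])n1`

The one change sits on C4: `COC(=O)C[C:4]#[N+:8][S-:3]` carries a (methoxycarbonyl)methyl group there, `Fc1ccccc1[C:4]#[N+:8][S-:3]` a 2-fluorophenyl group. In the (methoxycarbonyl)methyl member, a methylene carbon joins C4 to the ester carbon. In the 2-fluorophenyl member, C4 is bonded to a carbon of the benzene ring, and the fluorine stands on the neighbouring ring carbon. Everything else is identical. Each molecule has C4 triple-bonded to N8, with a formal positive charge on N8 and a formal negative charge on S3. Both meet `[CH2:2]=[CH:1]c1nccs1`, where C1 carries the thiazole ring and C2 is the methylene end.

The reaction as drawn for the (methoxycarbonyl)methyl member is `COC(=O)C[C:4]#[N+:8][S-:3].c1csc([CH:1]=[CH2:2])n1>>COC(=O)C[C:4]1=[N:8][S:3][CH2:2][C@@H:1]1c1nccs1`, and the 2-fluorophenyl member gives `Fc1ccccc1[C:4]1=[N:8][S:3][CH2:2][C@H:1]1c1nccs1` in the same way. C4-C1 forms, and S3-C2 forms. C1-C2 drops to a single bond. C4-N8, drawn triple in the reactant, is drawn double in the product. Each product holds a ring of five atoms. The changed group therefore stands directly on an atom that gains a bond.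

Two questions are open. How high is the barrier in each member? And what do the bonds look like at each transition state?

The barrier comes next. What follows is electronic energy at ωB97M-V/def2-TZVP on geometries from B3LYP-D3(BJ)/def2-SVP in the gas phase wherever nothing else is named, with each barrier counted from the separated molecules. In the calculation, going from the 2-fluorophenyl member to the (methoxycarbonyl)methyl member lowers the barrier in electronic energy above the separated molecules at ωB97M-V/def2-TZVP//B3LYP-D3(BJ)/def2-SVP in the gas phase by 2.6 kcal/mol, from 4.3 kcal/mol to 1.7 kcal/mol.

Now the transition states. Bond orders are Wiberg bond orders in the IAO basis and charges are IAO charges, at B3LYP-D3(BJ)/def2-SVP. Where on the path does each member stand? The transition state is early in both members.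

The group stands on C4. The bond to ask about is C4-C1, then S3-C2, which closes the ring. The charges on C4, C1 and C2 belong to the same question. Side by side, the two members are about the same in the share of its change in bond order that C4-C1 has made, the share of its change in bond order that S3-C2 has made, the charge on C4, the charge on C1 and the charge on C2, all at the transition state.

Sulfur remains. S3 bears the formal negative charge in the drawn reactant and is bonded to C2 in the drawn product. The saddle points show S3 with a charge of 0.08 e at the transition state of the 2-fluorophenyl member and S3 with a charge of 0.06 e at the transition state of the (methoxycarbonyl)methyl member.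

Where does each step end? Both end at the ring with the group still on C4. Comparing the two ends, the reaction energy in electronic energy between the separate, relaxed molecules of the two sides at ωB97M-V/def2-TZVP//B3LYP-D3(BJ)/def2-SVP in the gas phase for the 2-fluorophenyl member, -50.6 kcal/mol, is higher than that for the (methoxycarbonyl)methyl member, -53.7 kcal/mol.

The barrier can also be read from the calculation that optimised the structures: the barrier in electronic energy above the separated molecules at B3LYP-D3(BJ)/def2-SVP in the gas phase for the (methoxycarbonyl)methyl member, -3.4 kcal/mol, is lower than that for the 2-fluorophenyl member, 0.5 kcal/mol.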